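In `CC(=O)OC[C:13]1=[CH:1][CH:12]=[C:8](C)[CH2:11][CH2:3]1.[CH:10]#[CH:6]>>CC(=O)OC[c:13]1[cH:1][cH:12][c:8](C)[cH:11][cH:3]1.[CH2:10]=[CH2:6]`, the bonds to be made are H11-C10 and H3-C6, and the bonds to be broken are H11-C11 and C3-H3. The step drawn here, read from left to right, is a transfer of two hydrogens from a cyclohexadiene to an alkyne, drawn as one step. Partner A is `CC(=O)OC[C:13]1=[CH:1][CH:12]=[C:8](C)[CH2:11][CH2:3]1`, which bears C1, H3, C3, H11, C8, C11, C12 and C13, and partner B is `[CH:10]#[CH:6]`, which bears C6 and C10.

The ring of partner A has six members. C11 and C3 are neighbours in it, and they give up H11 and H3. C8, next to C11, bears the methyl group; C13, next to C3, bears the acetoxymethyl group. H11 goes to C10 and H3 goes to C6, the two carbons of partner B, and the triple bond C10-C6 drops to a double bond. The ring ends as the benzene ring of `CC(=O)OCc1ccc(C)cc1`, and the other product is `C=C`. Do the two hydrogens travel in one movement? How long are the four bonds at the transition state, and how far has each come? What does the step cost, and where does it end?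

The optimised saddle point, with a single imaginary frequency of 1319i cm-1, has lengths of 1.51 Å for H11-C10 and 1.48 Å for H3-C6 and 1.26 Å for H11-C11 and 1.26 Å for C3-H3 at the transition state. The two departing hydrogens begin from H11-C11 at 1.10 Å at the reactant end of the path and C3-H3 at 1.11 Å. The new bonds end with H11-C10 at 1.09 Å at the product end of the path and H3-C6 at 1.09 Å. Along the path the bonds change in one stage. Along the path H11-C11 and C3-H3 change together, and along the path H3-C6 and H11-C10 change together.

Bond orders are Wiberg bond orders in the IAO basis and charges are IAO charges, at B3LYP-D3(BJ)/def2-SVP. How far have the four bonds come? At the transition state, H11-C10, H3-C6, H11-C11 and C3-H3 are about equally far along, and the four forming and breaking bonds have made 36% of their change in bond order on average at the transition state. This is an early transition state. The bond order of H11-C10 at the transition state, 0.33, and that of H3-C6, 0.33, are about the same. The bond order of H11-C11 at the transition state, 0.60, and that of C3-H3, 0.59, are about the same. The triple bond of partner B stands at a C10-C6 bond order of 2.47 at the transition state. Within the ring, the computed structure has a C11-C3 bond order of 1.12 and a C1-C12 bond order of 1.20.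

What charge do the moving hydrogens carry? The atom H11 has a charge of 0.13 e on H11 at the reactant end of the path and a charge of 0.13 e on H11 at the transition state. Its companion H3 has a charge of 0.14 e on H3 at the reactant end of the path and a charge of 0.14 e on H3 at the transition state.

Now the cost of the step. In what comes next, unless something else is named, an energy here is an electronic energy at PBE0-D3(BJ)/def2-TZVP on geometries from B3LYP-D3(BJ)/def2-SVP in the gas phase and a barrier is counted from the separated molecules. The calculation puts the step at a barrier of 22.8 kcal/mol at PBE0-D3(BJ)/def2-TZVP//B3LYP-D3(BJ)/def2-SVP in the gas phase, in electronic energy, above the separated molecules. How is the cost of bending shared between partner A and partner B? The electronic distortion energy of partner B at B3LYP-D3(BJ)/def2-SVP in the gas phase, 13.1 kcal/mol, is smaller than that of partner A, 27.2 kcal/mol. The two bent partners then meet with an electronic interaction energy of -18.7 kcal/mol between the two distorted partners at the transition state at B3LYP-D3(BJ)/def2-SVP in the gas phase. The 27.2 kcal/mol of electronic energy to distort partner A, the 13.1 kcal/mol of electronic energy to distort partner B and the electronic interaction energy of -18.7 kcal/mol between them add up to the barrier of 21.6 kcal/mol in electronic energy above the separated molecules at B3LYP-D3(BJ)/def2-SVP in the gas phase. The path closes with a reaction energy of -51.6 kcal/mol at PBE0-D3(BJ)/def2-TZVP//B3LYP-D3(BJ)/def2-SVP in the gas phase, in electronic energy, between the separate, relaxed molecules of the two sides. With the geometries unchanged, a better level, ωB97M-V/def2-TZVP, gives this step a barrier of 33.4 kcal/mol.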